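`O=[C:9]=[CH:2]F.C[CH:1]=[O:3]`

Fluorine and a hydrogen sit on C2 of fluoroketene, `O=[C:9]=[CH:2]F`, and C2 is double-bonded to C9, the inner carbon of the molecule. C9 carries no group of its own apart from its terminal oxygen, to which it is also double-bonded. In the other molecule, acetaldehyde, `C[CH:1]=[O:3]`, a methyl group and a hydrogen sit on C1, and C1 is double-bonded to the carbonyl oxygen O3. So four atoms react, two from each molecule: C2 and C9 from fluoroketene, C1 and O3 from acetaldehyde.

The molecules join at two places. The new bond C2-C1 forms between the fluorine-bearing carbon and the methyl-bearing carbon. The new bond C9-O3 forms between the inner carbon and the aldehyde oxygen. In the same step, C2-C9 drops to a single bond and C1-O3 drops to a single bond. As drawn, no connection between two atoms is lost, and the terminal oxygen on C9 keeps its double bond.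

The product, `C[C@@H:1]1[O:3][C:9](=O)[C@@H:2]1F`, holds a four-membered ring. Going round it, the ring members are C1, C2, C9 and O3. It is a cyclic ester: C9 is now the carbonyl carbon of the ester group, and O3 is its ring oxygen. The methyl group stays on C1, which is bonded to O3 and keeps its hydrogen. The fluorine stays on C2, which is bonded to C9 and keeps its hydrogen. Methyl and fluorine therefore stand on neighbouring ring carbons. Both C1 and C2 are stereocentres in the product, each drawn with a defined configuration.

As drawn, this reaction is a [2+2] cycloaddition of a ketene with a carbonyl compound to a beta-lactone; a card of that class is counted over 30 such reactions that we have computed ourselves, each with a path that joins its two ends; all of them pair a monosubstituted ketene with an aliphatic aldehyde, and have 7 to 9 non-hydrogen atoms in all. The level is ωB97M-V/def2-TZVP//B3LYP-D3(BJ)/def2-SVP in the gas phase, the energies are electronic, and a barrier counts from the separated molecules. From 11.7 kcal/mol to 23.1 kcal/mol run the middle eight tenths of the card's barriers; the median of all is 18.2 kcal/mol. The card's test on itself: each member is left out in turn and given the median of the others; the mean absolute error is 3.0 kcal/mol, and 50% of the estimates lie within two kcal/mol. The card's estimate for this reaction, made without it, comes to 18.3 kcal/mol. The calculation gives a barrier of 12.8 kcal/mol. This barrier lies inside the span in which eight of ten of the card's barriers lie. The estimate missed by 5.5 kcal/mol, too high; that is larger than the card's mean error of 3.0 kcal/mol. At the saddle point, C2-C1: between 2.32 Å and 2.46 Å in eight of ten of the card's reactions, 2.40 Å by the card's estimate, 2.37 Å in the calculation; C9-O3: between 1.59 Å and 1.80 Å in eight of ten of the card's reactions, 1.73 Å by the card's estimate, 1.84 Å in the calculation. Judged by how far the bond changes have come, the transition state is early.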